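Student: When this triamino diene closes to a four-membered ring, where along the path does the top of the climb lie, and how high is it?

Start with the drawn structures. The open chain is `C/[CH:4]=[C:9](\N)[CH:7]=[C:5](N)N`. Its four reacting carbons run C4, C9, C7, C5. C4 carries a methyl group and a hydrogen. C9 carries one amino group. C7 carries only a hydrogen. C5, the other terminus, carries two amino groups. The ring product is `C[CH:4]1[C:5](N)(N)[CH:7]=[C:9]1N`. To get there, C5-C4 forms, which joins the two termini. C5-C7 drops to a single bond, C9-C7 rises to a double bond, and C9-C4 drops to a single bond. The reacting atoms make a ring of four at the transition state.

What would one expect from these structures alone? The forecaster reasoned that closing an open diene to a four-membered ring should be a demanding closure. It reasoned that the two amino groups on C5 would make that terminus electrophilic, while the amino group on C9 would push electron density onto C4. The forecaster thought that this polar pairing across the new bond should bring the barrier down from that of an unsubstituted diene. The forecaster argued that C5 becomes saturated in the product and that its amino groups would lose their conjugation, so the step should be endothermic and the transition state should be late. The forecaster pictured a single motion with no intermediate.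

Now walk along the path. Two conventions come in here: bond orders are Wiberg bond orders in the IAO basis, and what follows is electronic energy at B3LYP-D3(BJ)/def2-SVP in the gas phase wherever nothing else is named, with each barrier counted from the minimum at the reactant end of the path.

Look at the distance between the two termini on the reactant side of the top: 25% into the stretch of the path in which the bonds change, the electronic energy at B3LYP-D3(BJ)/def2-SVP in the gas phase stands at 38.2 kcal/mol above the minimum at the reactant end of the path; C5-C4 is 2.40 Å long (bond order 0.20).

Where is the top itself? The calculation says that the transition state lies at 46% of the stretch of the path in which the bonds change. On the position: the blind forecast that the transition state would be late does not hold: judged by how far the bond changes have come, the transition state is central.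

How high is that top? The calculation gives a 42.6 kcal/mol barrier in electronic energy above the minimum at the reactant end of the path at B3LYP-D3(BJ)/def2-SVP in the gas phase. Beside it stands a 43.2 kcal/mol barrier in electronic energy above the minimum at the reactant end of the path at ωB97M-V/def2-TZVP//B3LYP-D3(BJ)/def2-SVP in the gas phase. On the height: the blind forecast of 35.0 kcal/mol for the barrier in electronic energy above the minimum at the reactant end of the path at B3LYP-D3(BJ)/def2-SVP in the gas phase came out 7.6 kcal/mol too low.

Past the top, look at the same pair of termini again, and at the energy there: 75% into the stretch of the path in which the bonds change, the electronic energy at B3LYP-D3(BJ)/def2-SVP in the gas phase stands at 35.1 kcal/mol above the minimum at the reactant end of the path; C5-C4 is 1.88 Å long (bond order 0.75).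

What remains is whether anything interrupts the way from chain to ring. On the shape of the path: the blind forecast that the path would run in one stage holds: the path runs in one stage.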